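Look at what the forecaster had to work with: the structures and the list of bonds that change, and no number of the calculation at all. You can see the same drawing: `O=C(c1c(C)oc2[n:6]cn(c(=O)c12)CC(C)C)NCc1ccccc1.[CH2:7](C=C)[Br:9]>>c12c(c(C(NCc3ccccc3)=O)c(C)o1)c(=O)n(c[n+:6]2[CH2:7]C=C)CC(C)C.[Br-:9]`. On the left stand two neutral molecules, the substrate and the allyl bromide. On the right stand a cation and a bromide anion. N6 sits in a ring of the substrate, and C7 is the carbon that carries Br9 in the allyl bromide. N6-C7 forms and C7-Br9 breaks. As drawn, the step is an SN2 attack on an alkyl halide by the ring nitrogen of a pyridine-type heteroarene.

What can you reason from that alone? The forecaster reasoned that the two partners would have nothing but each other to stabilise the growing charge separation, and it expected a high barrier. The forecaster judged N6 to be a weak nucleophile in an electron-poor ring. And the other partner? The vinyl group next to C7 should help a little, and bromide should be a good leaving group. The forecaster assumed an entropy cost for bringing the two molecules together, on top of its electronic estimate.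

What should the transition state look like? The forecaster reasoned that a poor nucleophile and unfavourable ion formation would give a well-stretched C7-Br9 bond. It expected N6-C7 to be fairly short at that point.

Now turn to the calculation. Both energies and geometries rest on a neural network potential, OrbMol v2. The zero is the isolated molecules, with gas-phase free energy (298 K and 1 atm, low modes treated after Grimme), where nothing else is named. How high is the climb? The calculation yields a barrier of 47.7 kcal/mol. The blind guess of 33.0 kcal/mol for the barrier lay 14.7 kcal/mol too low. The path began from a single starting conformer.

What does the saddle point look like? Its geometry has N6-C7-Br9 at 167° at the transition state. Bond orders (Wiberg) and charges come from GFN2-xTB. In that same picture you read an N6-C7 bond order of 0.43 in the transition state and a C7-Br9 bond order of 0.37.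

Take N6-C7, the bond that forms. You find N6-C7 at 1.49 Å at the path's end and N6-C7 at 1.85 Å at the transition state. The forecast of 2.00 Å for N6-C7 ended up 0.15 Å too long.

Now take C7-Br9, the bond that breaks. Compare C7-Br9 at 1.96 Å in the path's first minimum with C7-Br9 of length 2.65 Å in the transition state. The guess of 2.50 Å for C7-Br9 turned out 0.15 Å too short. The potential approximates ωB97M-V/def2-TZVPD.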